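`c1cc([C:2]([CH:6]=[C:4]=[O:7])=[O:10])ccn1.CO[C:5]#[CH:9]>>CO[c:5]1[o:10][c:2](-c2ccncc2)[cH:6][c:4](=[O:7])[cH:9]1`

`Fc1c(F)c(F)c([C:2]([CH:6]=[C:4]=[O:7])=[O:10])c(F)c1F.CO[C:5]#[CH:9]>>CO[c:5]1[o:10][c:2](-c2c(F)c(F)c(F)c(F)c2F)[cH:6][c:4](=[O:7])[cH:9]1`

Each of the two reactions drawn here, read from left to right, is a [4+2] cycloaddition of an alpha-oxoketene with an alkyne to a 4H-pyran-4-one.

Both the 4-pyridyl member and the pentafluorophenyl member share one alkyne, which carries a methoxy group on C5 and a hydrogen on C9. They also share one reacting skeleton in the other molecule: a ketone carbonyl, with O10 double-bonded to C2, joined through C6 to a ketene unit, in which C6, C4 and O7 form a cumulated chain. Two bonds form in each reaction: O10-C5 and C4-C9. Neither drawing has a bond that breaks outright. O10-C2 drops to a single bond, C6-C4 drops to a single bond, C2-C6 rises to a double bond, and the C5-C9 triple bond ends as a double bond in the ring. The one group that differs is the aryl group on C2: a pyridine ring, bonded through the carbon opposite its nitrogen, in the 4-pyridyl member, and a benzene ring with fluorine on all five other ring carbons in the pentafluorophenyl member. No forming bond ends on C2; this atom stands next to O10, one end of O10-C5, and its own bonds to O10 and C6 change order. Each product is a six-membered ring of O10, C2, C6, C4, C9 and C5, with the carbonyl oxygen O7 on C4, the methoxy group on C5 and the aryl group on C2.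

Both members' barriers are counted from the separated molecules; a gap is called only where it is larger than 1.0 kcal/mol; each structure is the one optimised at B3LYP-D3(BJ)/def2-SVP, whatever the level of its energy; the numbers compared are electronic energies in the gas phase. At M06-2X/def2-TZVP the calculation gives 9.2 kcal/mol for the 4-pyridyl member and 8.1 kcal/mol for the pentafluorophenyl member; the pentafluorophenyl member's is the lower by 1.1 kcal/mol. The barriers at ωB97M-V/def2-TZVP are 9.0 kcal/mol for the 4-pyridyl member and 7.7 kcal/mol for the pentafluorophenyl member: the two lie 1.3 kcal/mol apart, and the pentafluorophenyl member has the lower barrier. Going from M06-2X/def2-TZVP to ωB97M-V/def2-TZVP, the barrier of the 4-pyridyl member moves by -0.2 kcal/mol, that of the pentafluorophenyl member by -0.4 kcal/mol; the gap, the pentafluorophenyl member's barrier less the 4-pyridyl member's, goes from -1.1 kcal/mol to -1.3 kcal/mol: a move of 0.2 kcal/mol. Among 333 counted pairs that 229 reactions of the class form, the median size of a barrier's move is 0.9 kcal/mol, that of a gap's move 0.3 kcal/mol; 0.5 kcal/mol or less holds for eight of ten gaps; where the gap is called at M06-2X/def2-TZVP, in 231 pairs, the order holds at ωB97M-V/def2-TZVP in 212, turns in none and is too close to call in 19; this pair is among those counted. With a further pair of the class in view, carry the gap over from M06-2X/def2-TZVP to ωB97M-V/def2-TZVP unchanged and allow 0.5 kcal/mol, which covers eight cases of ten; a single barrier is another matter: its median move, 0.9 kcal/mol, is at least twice the gap's, 0.3 kcal/mol; these numbers leave aside how near either level comes to the truth. Here the gap moves by 0.2 kcal/mol and so lies within the 0.5 kcal/mol that eight of ten keep; the pentafluorophenyl member has the lower barrier at M06-2X/def2-TZVP and at ωB97M-V/def2-TZVP alike: the order holds.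

How often such an estimate holds was counted on some computed cases of the class; for further cases it may hold less often.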